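`[H]/[N:1]=[C:6](\C)C[NH:3][C:5](=O)O`

Two bonds have to be made and one has to be broken. N3-C6 forms, C5-N1 forms, and N3-C5 breaks; C6-N1, drawn double in the reactant, drops to a single bond. The reactant `[H]/[N:1]=[C:6](\C)C[NH:3][C:5](=O)O` carries an imine nitrogen N1 on C6, and C6 also holds a methyl group and a methylene group. That methylene group leads to N3, which bears the carboxyl carbon C5. In the product `C[C@@:6]1([NH:1][C:5](=O)O)C[NH:3]1` the carboxyl group stands on N1, and N3 is joined to C6. C6, the methylene carbon and N3 are then linked in a circle, so a three-membered ring has closed. In effect C5 is handed from one nitrogen to the other while N3 takes the place that opens at C6.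

All four changes belong to the same step, written as `[H]/[N:1]=[C:6](\C)C[NH:3][C:5](=O)O>>C[C@@:6]1([NH:1][C:5](=O)O)C[NH:3]1`. At the saddle point the reacting atoms N1, C6, N3 and C5 form a ring of four atoms. The saddle point and the minima on both sides were optimised at B3LYP-D3(BJ)/def2-SVP, and each of the other levels is a single point on those geometries.

Two questions are open. How high is the barrier of this step? By how much does the number differ when another level is applied to the same set of geometries? An energy needs its convention: the level is B3LYP-D3(BJ)/def2-SVP in the gas phase and the energies are given in electronic energy, unless something else is named; a barrier is counted from the minimum at the reactant end of the path.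

The shifts come ahead of the barriers, and the level nearest in name to the geometry's own opens the series. Going from B3LYP-D3(BJ)/def2-SVP to B3LYP/def2-SVP//B3LYP-D3(BJ)/def2-SVP, in electronic energy in the gas phase, moves the barrier, counted from the minimum at the reactant end of the path, by 0.1 kcal/mol, which counts as about the same. Next is a level with another name and another basis set. Going from B3LYP-D3(BJ)/def2-SVP to M06-2X/def2-TZVP//B3LYP-D3(BJ)/def2-SVP, in electronic energy in the gas phase, lowers the barrier, counted from the minimum at the reactant end of the path, by 1.2 kcal/mol. The remaining level keeps that basis set. Going from B3LYP-D3(BJ)/def2-SVP to ωB97M-V/def2-TZVP//B3LYP-D3(BJ)/def2-SVP, in electronic energy in the gas phase, lowers the barrier, counted from the minimum at the reactant end of the path, by 2.0 kcal/mol.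

The barriers themselves stand in the same order of levels. According to the calculation, the barrier in electronic energy above the minimum at the reactant end of the path in the gas phase, always with the saddle point and the minima on both sides as optimised at B3LYP-D3(BJ)/def2-SVP, comes to 69.2 kcal/mol at B3LYP-D3(BJ)/def2-SVP, 69.3 kcal/mol at B3LYP/def2-SVP, 68.0 kcal/mol at M06-2X/def2-TZVP and 67.2 kcal/mol at ωB97M-V/def2-TZVP.

What does the step cost between its two minima? The optimised structures are separated by a 19.2 kcal/mol reaction energy in electronic energy between the minima at the two ends of the path at B3LYP-D3(BJ)/def2-SVP in the gas phase. The single point at the level nearest in name yields an 18.8 kcal/mol reaction energy in electronic energy between the minima at the two ends of the path at B3LYP/def2-SVP//B3LYP-D3(BJ)/def2-SVP in the gas phase. The third level in the series returns a 16.0 kcal/mol reaction energy in electronic energy between the minima at the two ends of the path at M06-2X/def2-TZVP//B3LYP-D3(BJ)/def2-SVP in the gas phase. The fourth level comes to a 17.9 kcal/mol reaction energy in electronic energy between the minima at the two ends of the path at ωB97M-V/def2-TZVP//B3LYP-D3(BJ)/def2-SVP in the gas phase.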